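`[CH:2]#[N+:6][S-:4].C[C:7](C)=[CH:8]c1c(F)c(F)c(F)c(F)c1F>>C[C:7]1(C)[S:4][N:6]=[CH:2][C@@H:8]1c1c(F)c(F)c(F)c(F)c1F`

`[CH:2]#[N+:6][S-:4].C[C:7](C)=[CH:8]c1ccc(Br)cc1>>C[C:7]1(C)[S:4][N:6]=[CH:2][C@H:8]1c1ccc(Br)cc1`

The two reactions drawn here belong to one class: read from left to right, each is a 1,3-dipolar cycloaddition of a nitrile sulfide to an alkene.

The pentafluorophenyl member and the 4-bromophenyl member differ in one group, the aryl ring on the alkene. In the pentafluorophenyl member that ring carries a fluorine on each of its five free carbons. In the 4-bromophenyl member it carries four hydrogens and one bromine, which stands opposite the ring carbon that joins the alkene.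

Everything else is shared. The nitrile sulfide is the parent compound: C2 bears a hydrogen and is triply bonded to N6, and N6 is joined to S4, with a formal plus charge on N6 and a formal minus charge on S4. In the alkene, C7 carries two methyl groups and is double-bonded to C8, which carries one hydrogen and the aryl ring.

Two bonds form in each reaction: C2-C8 at one end of the nitrile sulfide and S4-C7 at the other. None breaks. C8-C7 drops to a single bond, and C2-N6, triple in the nitrile sulfide, is drawn double in the product. The changed group therefore stands directly on an atom that gains a bond, C8, and next to C7, which gains one too.

Each product is a neutral five-membered ring of C7, S4, N6, C2 and C8, with the two methyl groups on C7 and the aryl ring on C8.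

Two barriers that lie 1.0 kcal/mol or less apart count as too close to call; either member's barrier starts from the separated molecules; one set of geometries, from B3LYP-D3(BJ)/def2-SVP, serves both levels; all barriers here are electronic energies in the gas phase.

At M06-2X/def2-TZVP the calculation gives 13.1 kcal/mol for the pentafluorophenyl member and 11.5 kcal/mol for the 4-bromophenyl member; the 4-bromophenyl member's is the lower by 1.6 kcal/mol.

For the pentafluorophenyl member the barrier at ωB97M-V/def2-TZVP is 11.6 kcal/mol, for the 4-bromophenyl member it is 10.0 kcal/mol, a gap of 1.6 kcal/mol with the 4-bromophenyl member as the lower.

The pentafluorophenyl member's barrier moves by -1.5 kcal/mol from M06-2X/def2-TZVP to ωB97M-V/def2-TZVP, the 4-bromophenyl member's by -1.5 kcal/mol: taken as the 4-bromophenyl member's barrier less the pentafluorophenyl member's, the gap is -1.6 kcal/mol before the change and after, no move to the tenth.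

Taking the counted pairs of the class together, 1,039 pairs of 586 reactions, 1.3 kcal/mol is the median size of a barrier's move and 0.3 kcal/mol that of a gap's; eight of ten gaps move by 0.5 kcal/mol or less; counted over the 696 pairs whose gap is called at M06-2X/def2-TZVP: the same order at ωB97M-V/def2-TZVP in 641, the other order in none, too close to call in 55; this pair is among those counted.

Should a further pair of this class come up, carry the gap over from M06-2X/def2-TZVP to ωB97M-V/def2-TZVP unchanged and allow 0.5 kcal/mol, which covers eight cases of ten; a single barrier is another matter: its median move, 1.3 kcal/mol, is at least twice the gap's, 0.3 kcal/mol; these numbers are on the change of level alone, not on how true either level is.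

Here the gap moves by 0.0 kcal/mol and so lies within the 0.5 kcal/mol that eight of ten keep; the pair's order holds: the 4-bromophenyl member has the lower barrier at M06-2X/def2-TZVP and at ωB97M-V/def2-TZVP.

How often such an estimate holds was counted on some computed cases of the class; for further cases it may hold less often.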